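Let us put the step on the board: `c1(C/C=C\Cc2c(O)cc(c(OC[CH:9]=[CH2:6])[c:3]2)Br)c(Br)c(cc(c1Br)O)O>>[CH:9]1COc2c(Br)cc(c([c:3]2[CH2:6]1)C/C=C\Cc1c(Br)c(O)cc(c1Br)O)O`. Look at the left side. C3 is the radical carbon of a benzene ring, and its two ring neighbours carry the groups: one bears the allyloxy group, the other the carbon chain that runs to the second ring. In the allyl group the oxygen holds a methylene, then C9, then the terminal methylene C6, and C9 and C6 share a double bond. On the right, C6-C3 forms, a ring closes through the ether oxygen, C6-C9 turns into a single bond, and the radical sits on C9.

In kind, the step is an attack of an aryl radical on an allyl group that makes a six-membered ring.

The forecaster reasoned that an aryl radical is very reactive. It reasoned that trading a pi bond for a sigma bond should be strongly exothermic, so the transition state should be early with C6 distant from C3. It expected the tether to have to bend for C6 to reach the radical orbital, and that should add some cost. The forecaster judged that freezing the rotations of the tether should add a further cost in free energy. It expected the forming distance to be slightly longer than in additions of less reactive alkyl radicals.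

Let us take the geometry now, beginning with the alkene of the reactant, which has C6-C9 measuring 1.32 Å at the start of the path. Next comes C6-C3 measuring 2.33 Å in the transition structure, beside C6-C9 of length 1.34 Å in the transition state. The forecast of 2.32 Å for C6-C3 was 0.01 Å too short. Then we have C6-C3 at 1.51 Å at the path's product end and C6-C9 measuring 1.49 Å at the product end of the path.

Now the energies. Both geometries and energies come from OrbMol v2 (a neural network potential). We work in one convention throughout: barriers start from the minimum at the start of the path, in gas-phase free energy (low modes treated after Grimme, 298 K, 1 atm). The computation yields a 7.0 kcal/mol barrier. The blind forecast of 9.0 kcal/mol for the barrier turned out 2.0 kcal/mol too high. For the step as a whole we find a reaction energy of -35.6 kcal/mol, between the path's two minima. The path began from one starting conformer. The potential approximates ωB97M-V/def2-TZVPD.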